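The forecaster had the two drawn structures, the list of bonds that change, and the method to be used. It had no energy, no geometry and no frequency. The starting material is `N=[C:4]=[CH:8][N:9]=[O:6]`, an open chain that carries a nitroso group at one end and a cumulated carbon-nitrogen unit at the other. The product is `[H]/N=[C:4]1\[O:6][N:9]=[CH:8]1`, a four-membered ring made of C4, O6, N9 and C8, with the imine nitrogen left outside the ring on C4. Read off the drawings, C4-O6 forms, and that new bond is what closes the ring. The double bonds move around the chain as the ring closes. At the saddle point the reacting atoms make a ring of four atoms.

The forecaster reasoned that two influences would pull against each other. It thought the cumulated carbon C4 should accept an incoming oxygen readily, and that bending it should cost less than bending an ordinary alkene carbon. It also judged that the short tether would keep the two ends near each other. Against this, the forecaster argued that the nitroso oxygen would be a poor attacking atom, and that its lone pair would have to come in at an acute angle. The forecaster assumed that the penalty of the small ring would have to be paid along the way, and it expected the climb to need some heating. The forecaster pictured a product without much gain in energy over the open chain, and from that it guessed a central saddle point. The forming bond was then expected to stand at a matching point between a nonbonded contact and a finished single bond.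

Now to the computed path. The path runs in one stage. The saddle point carries a single imaginary frequency of 467i cm-1. The first thing to ask about is the geometry of the closing bond. The optimised structures show C4-O6 at 2.07 Å at the transition state, against C4-O6 at 1.40 Å at the product end of the path. On that distance, the blind forecast of 1.88 Å for C4-O6 at the transition state was 0.19 Å too short.

How far has the bonding come at that point? A word on definitions: the charges are IAO charges and the bond orders are of Wiberg's kind, in the IAO basis, at B3LYP-D3(BJ)/def2-SVP. The new contact has a bond order of 0.36 for C4-O6 at the transition state, and C4-O6 stands at 31% of its change in bond order. Around the chain, the calculation finds a bond order of 1.21 for C8-C4, a bond order of 1.47 for C8-N9 and a bond order of 1.42 for N9-O6. The two atoms that join can be followed by their charges. C4 goes from a charge of 0.27 e on C4 at the reactant end of the path to a charge of 0.32 e on C4 at the transition state. O6 goes from a charge of -0.29 e on O6 at the reactant end of the path to a charge of -0.35 e on O6 at the transition state. As for where the saddle point lies along the path, the blind forecast that the transition state would be central does not hold: the saddle point is early.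

That leaves the energies. For these, the level is ωB97M-V/def2-TZVP//B3LYP-D3(BJ)/def2-SVP in the gas phase and the energies are given in electronic energy, unless something else is named; a barrier is counted from the minimum at the reactant end of the path. Ring closure comes with a reaction energy in electronic energy between the minima at the two ends of the path at ωB97M-V/def2-TZVP//B3LYP-D3(BJ)/def2-SVP in the gas phase that comes to -13.1 kcal/mol. At this level, the product lies further below the open chain than the forecaster had pictured. The height of the climb was checked with three functionals. The geometry method itself gives a barrier in electronic energy above the minimum at the reactant end of the path at B3LYP-D3(BJ)/def2-SVP in the gas phase that comes to 12.6 kcal/mol. A second functional returns a barrier in electronic energy above the minimum at the reactant end of the path at M06-2X/def2-TZVP//B3LYP-D3(BJ)/def2-SVP in the gas phase that comes to 16.4 kcal/mol. The reference method yields a barrier in electronic energy above the minimum at the reactant end of the path at ωB97M-V/def2-TZVP//B3LYP-D3(BJ)/def2-SVP in the gas phase that comes to 13.6 kcal/mol. The blind forecast of 24.0 kcal/mol for the barrier in electronic energy above the minimum at the reactant end of the path at ωB97M-V/def2-TZVP//B3LYP-D3(BJ)/def2-SVP in the gas phase was 10.4 kcal/mol too high.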